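Which bonds have to be made and broken in `[BH3-:4][NH3+:7].COC(C[C:8](C)=[O:3])OC>>[BH2:4][NH2:7].COC(C[C@H:8](C)[OH:3])OC`?

The step drawn here, read from left to right, is a transfer of two hydrogens from an amine borane to a carbonyl group.

Four bonds to hydrogen are involved: H4-C8 forms, H7-O3 forms, B4-H4 breaks and H7-N7 breaks. Two bonds form and two break. In the same step, C8-O3 drops to a single bond. B4 and N7 are joined by a single line on each side of the arrow as drawn.

Where do the two hydrogens start? The first partner is ammonia borane, `[BH3-:4][NH3+:7]`, with B4 joined directly to N7. Each of these two atoms carries three hydrogens. H4 is one of the three on B4, and H7 is one of the three on N7. The drawing places a negative formal charge on B4 and a positive formal charge on N7.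

Where do they arrive? The second partner, `COC(C[C:8](C)=[O:3])OC`, is a ketone with C8 as its carbonyl carbon, double-bonded to O3. As drawn, neither C8 nor O3 carries a hydrogen. C8 also bears a methyl group and a methylene group. The methylene group links it to an acetal carbon, which carries two methoxy groups and one hydrogen. No bond of this acetal end changes.

What is new on the right of the arrow? C8 now bears the former H4 and is a stereocentre, and O3 bears the former H7 as the hydroxyl group of a secondary alcohol. The other product, `[BH2:4][NH2:7]`, is aminoborane: B4 and N7 bear two hydrogens each, and neither carries a formal charge.

Both barriers are electronic energies in the gas phase, counted from the complex of the two partners, on geometries from B3LYP-D3(BJ)/def2-SVP. Counted from the separated molecules this step's barrier at B3LYP-D3(BJ)/def2-SVP is 1.0 kcal/mol: the two first bind to a complex 13.8 kcal/mol below them, and it is from that complex that the climb to the saddle point starts; so the barriers here count from it. Keep basis-set superposition in mind: with a double-zeta basis, partners that sit close use each other's basis functions, so the complex and the saddle point both come out a few kcal/mol too low relative to the separated molecules. This step's barrier reads 14.8 kcal/mol at B3LYP-D3(BJ)/def2-SVP and 17.6 kcal/mol at ωB97M-V/def2-TZVP, a move by +2.8 kcal/mol. Among the 155 steps of its class computed alike the median move is +3.4 kcal/mol; between +2.4 kcal/mol and +4.3 kcal/mol lie eight of ten: this step lies inside that span. For a next step of this class computed alike: add the class's median to the barrier at B3LYP-D3(BJ)/def2-SVP and allow for 1.0 kcal/mol: in eight of ten or more of these steps the sum lay that near the barrier at ωB97M-V/def2-TZVP. For this step the sum is 18.2 kcal/mol and the barrier at ωB97M-V/def2-TZVP 17.6 kcal/mol: 0.6 kcal/mol apart, within the allowance; with nothing added the two barriers lie 2.8 kcal/mol apart; this step is one of the 155 steps counted.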